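`N#Cc1ccc([C:8](=[O:2])[CH2:1][C:4](=[O:9])[O-:3])cc1`

A: Start with what sits around C1. It is a methylene carbon with two neighbours of note: C8, the carbonyl carbon of a ketone that bears O2 and an aromatic ring, and C4, the carbon of a carboxylate that bears O9 and O3. The formal negative charge is drawn on O3, and the ring carries a cyano group para to C8.

B: And what does the drawing do with these groups?

A: As drawn: `N#Cc1ccc([C:8](=[O:2])[CH2:1][C:4](=[O:9])[O-:3])cc1>>N#Cc1ccc([C:8]([O-:2])=[CH2:1])cc1.[C:4](=[O:9])=[O:3]`

B: Give it its class.

A: As drawn, from left to right, this step is a loss of carbon dioxide from a beta-keto carboxylate.

B: Which bonds change on paper?

A: C4-C1 breaks and carbon dioxide leaves. C1-C8 rises to a double bond, C8-O2 drops to a single bond, and O3-C4 rises to a double bond. The formal negative charge now stands on O2.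

B: From the structures alone, what would one expect of the barrier?

A: The forecaster reasoned that the ketone at C8 would make the departing carbanion tolerable. It expected the cyano group to pull electron density from C8 and O2 and to lower the barrier. It reasoned that the carboxylate would have no proton to assist the cleavage.

B: And the energy of the step as a whole?

A: The forecaster judged that the lost carbon-carbon bond would be partly repaid by carbon dioxide and the delocalized enolate. It expected the localized carboxylate charge to be better solvated than the spread-out enolate charge. It concluded that the products should lie above the reactant in electronic energy.

B: Then fix the terms before any energy.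

A: Here the level is ωB97M-V/def2-TZVP//B3LYP-D3(BJ)/ma-def2-SVP (with p functions on hydrogen) in a conductor-like polarizable continuum model of water, energies are told in electronic energy and a barrier is measured from the reactant at its lowest located minimum, save where something else is named; the geometries were optimised in that medium too.

B: How high is the saddle point?

A: The calculation finds a barrier that comes to 22.1 kcal/mol in electronic energy above the reactant at its lowest located minimum at ωB97M-V/def2-TZVP//B3LYP-D3(BJ)/ma-def2-SVP (with p functions on hydrogen) in a conductor-like polarizable continuum model of water. The blind forecast of 22.0 kcal/mol for the barrier in electronic energy above the reactant at its lowest located minimum at ωB97M-V/def2-TZVP//B3LYP-D3(BJ)/ma-def2-SVP (with p functions on hydrogen) in a conductor-like polarizable continuum model of water was 0.1 kcal/mol too low, which counts as a hit.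

B: Now the other kinds of energy, one at a time.

A: Zero-point energy leaves a barrier that comes to 19.8 kcal/mol in electronic energy with zero-point energy above the reactant at its lowest located minimum at ωB97M-V/def2-TZVP//B3LYP-D3(BJ)/ma-def2-SVP (with p functions on hydrogen) in a conductor-like polarizable continuum model of water.

B: With enthalpy?

A: Enthalpy yields a barrier that comes to 20.1 kcal/mol in enthalpy above the reactant at its lowest located minimum at ωB97M-V/def2-TZVP//B3LYP-D3(BJ)/ma-def2-SVP (with p functions on hydrogen) in a conductor-like polarizable continuum model of water.

B: And free energy?

A: The harmonic treatment brings a barrier that comes to 19.1 kcal/mol in free energy (harmonic, 1 atm) above the reactant at its lowest located minimum at ωB97M-V/def2-TZVP//B3LYP-D3(BJ)/ma-def2-SVP (with p functions on hydrogen) in a conductor-like polarizable continuum model of water. Treating the low modes after Grimme brings a barrier that comes to 19.4 kcal/mol in free energy (low modes after Grimme, 1 atm) above the reactant at its lowest located minimum at ωB97M-V/def2-TZVP//B3LYP-D3(BJ)/ma-def2-SVP (with p functions on hydrogen) in a conductor-like polarizable continuum model of water.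

B: What is the standard state of a free energy for a dissolved species?

A: It is the reference pressure or concentration at which each species is counted.

B: Then switch it.

A: With the harmonic modes the switch shows a barrier that comes to 19.1 kcal/mol in free energy (harmonic, 1 M) above the reactant at its lowest located minimum at ωB97M-V/def2-TZVP//B3LYP-D3(BJ)/ma-def2-SVP (with p functions on hydrogen) in a conductor-like polarizable continuum model of water. With the low modes after Grimme it shows a barrier that comes to 19.4 kcal/mol in free energy (low modes after Grimme, 1 M) above the reactant at its lowest located minimum at ωB97M-V/def2-TZVP//B3LYP-D3(BJ)/ma-def2-SVP (with p functions on hydrogen) in a conductor-like polarizable continuum model of water.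

B: Where does the step lead?

A: The path has a reaction energy that comes to 19.7 kcal/mol in electronic energy between the minima at the two ends of the path at B3LYP-D3(BJ)/ma-def2-SVP (with p functions on hydrogen) in a conductor-like polarizable continuum model of water.

B: And beside that?

A: It also has a reaction energy that comes to 17.8 kcal/mol in electronic energy between the minima at the two ends of the path at ωB97M-V/def2-TZVP//B3LYP-D3(BJ)/ma-def2-SVP (with p functions on hydrogen) in a conductor-like polarizable continuum model of water.

B: And for the products apart?

A: The step has a reaction energy that comes to 21.4 kcal/mol in electronic energy between the separate, relaxed molecules of the two sides at ωB97M-V/def2-TZVP//B3LYP-D3(BJ)/ma-def2-SVP (with p functions on hydrogen) in a conductor-like polarizable continuum model of water. The blind forecast of 4.0 kcal/mol for the reaction energy in electronic energy between the separate, relaxed molecules of the two sides at ωB97M-V/def2-TZVP//B3LYP-D3(BJ)/ma-def2-SVP (with p functions on hydrogen) in a conductor-like polarizable continuum model of water was 17.4 kcal/mol too low.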